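In `c1ccc([C:7]#[N+:2][CH2-:8])cc1.[CH2:6]=[CH2:1]>>c1ccc([C:7]2=[N:2][CH2:8][CH2:1][CH2:6]2)cc1` two bonds have to be made, and the drawing breaks none outright: C7-C6 forms, C8-C1 forms, and C6-C1 drops to a single bond. The step drawn here, read from left to right, is a 1,3-dipolar cycloaddition of a nitrile ylide to an alkene. The left side holds two molecules. One is the ylide `[CH2-:8][N+:2]#[C:7]c1ccccc1`, whose reacting atoms C7 and C8 stand at the two ends of a chain through N2, with C7 and N2 sharing a triple bond. N2 carries a formal positive charge and C8 a formal negative charge. The two ends differ as drawn: C7 bears a phenyl ring and no hydrogen, and C8 bears two hydrogens and no substituent. The other molecule is ethene `[CH2:6]=[CH2:1]`, in which C6 and C1 are unsubstituted methylene ends. Its two carbons are equivalent as drawn, so the labels C6 and C1 only mark which end meets which atom of the ylide. The right side holds one molecule, `c1ccc([C:7]2=[N:2][CH2:8][CH2:1][CH2:6]2)cc1`, a cyclic imine with a five-membered ring of four carbons and one nitrogen. In it C7 and N2 share a double bond, where the left side has a triple one, and the formal charges on N2 and C8 are gone. C8, C1 and C6 stand in the ring as three adjacent methylene groups. The geometries, the harmonic frequencies and the energies all come from one level, B3LYP-D3(BJ)/def2-SVP in the gas phase; each reaction energy is the difference between the separate, relaxed molecules of the two sides: what the product side has, less what the reactant side has; throughout this class two molecules become one; 298.15 K, every species an ideal gas at 1 atm. For this step the calculation gives a reaction energy of -74.0 kcal/mol in electronic energy and of -55.3 kcal/mol in free energy: its correction is +18.7 kcal/mol. By itself the entropy term is +14.0 kcal/mol: of two molecules' translation and rotation only one molecule's is left in the product; zero-point energy and thermal enthalpy make up the other +4.7 kcal/mol of the correction. Across all classes, over 22,021 computed steps in which two molecules become one (none larger than 28 non-hydrogen atoms), +18.1 kcal/mol is the median correction, and from +16.1 kcal/mol to +19.7 kcal/mol lie four in five; for a similar step of a class not counted here: add 18.1 kcal/mol to its electronic reaction energy; margin 2.0 kcal/mol. That margin comes from the classes counted, most of them cycloadditions, and does not hold for every class: many steps that join two molecules add only about 15 kcal/mol. Within the class, over 262 counted steps, the correction has its median at +19.4 kcal/mol; +18.3 kcal/mol to +20.3 kcal/mol holds four of five; the step told here stands inside that range. For a further step of the class: add 19.4 kcal/mol to its electronic reaction energy to obtain the one in free energy; margin 1.1 kcal/mol, that range's farthest reach from its median; a margin here is on the correction alone, not on the reaction energy's own accuracy. The coarser rule, worked on this step, gives -55.9 kcal/mol where the calculation has -55.3 kcal/mol: 0.6 kcal/mol apart, inside the coarser rule's margin of 2.0 kcal/mol. With the class known, -74.0 kcal/mol plus 19.4 kcal/mol comes to -54.6 kcal/mol, which leaves 0.7 kcal/mol to the computed -55.3 kcal/mol, inside the class's margin of 1.1 kcal/mol; of the two the rule by the count of molecules lands nearer.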